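Let us put the step on the board: `C[C:9](C)=[CH:4][CH:7]=[O:3].CS[C:2](C)=[CH2:8]>>CS[C@:2]1(C)[O:3][CH:7]=[CH:4][C:9](C)(C)[CH2:8]1`.

Two bonds have to be made, C9-C8 and O3-C2. The drawing has no bond that is lost altogether. C8-C2 drops to a single bond, C9-C4 drops to a single bond, and C7-O3 drops to a single bond, while C4-C7 rises to a double bond. Now we read off the atoms. C9 carries two methyl groups, C2 carries a methyl group and a methylthio group, and C8 is a methylene end. The drawn product holds a ring of six atoms: O3, C7, C4, C9, C8 and C2.

The step drawn here, read from left to right, is a hetero-Diels-Alder reaction of a heterodiene with an alkene.

We have the saddle point and the minima on both sides optimised at B3LYP-D3(BJ)/def2-SVP, in gas phase, and every other level we discuss is a single point on those geometries. At the saddle point the reacting atoms form a ring of six atoms, and the shape is endo, with methyl as the reference group. That leaves us two questions. How high is the barrier at each level? And how does each of the other levels stand against the geometry's own?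

For what we write on the board, unless something else is named, barriers are counted from the separated molecules and given in electronic energy, in the gas phase, at B3LYP-D3(BJ)/def2-SVP.

We start at the geometry's own level, which gives a barrier that comes to 14.5 kcal/mol above the separated molecules, in electronic energy at B3LYP-D3(BJ)/def2-SVP in the gas phase. The next name on the board carries a barrier that comes to 25.4 kcal/mol above the separated molecules, in electronic energy at B3LYP/def2-SVP//B3LYP-D3(BJ)/def2-SVP in the gas phase. The third name, which differs in functional and in basis set, carries a barrier that comes to 17.7 kcal/mol above the separated molecules, in electronic energy at M06-2X/6-31G(d)//B3LYP-D3(BJ)/def2-SVP in the gas phase.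

What about the two ends of the step, the separate molecules on each side? The geometry's own level gives a reaction energy of -27.9 kcal/mol between the separate, relaxed molecules of the two sides, in electronic energy at B3LYP-D3(BJ)/def2-SVP in the gas phase. The next name carries a reaction energy of -17.8 kcal/mol between the separate, relaxed molecules of the two sides, in electronic energy at B3LYP/def2-SVP//B3LYP-D3(BJ)/def2-SVP in the gas phase. The third name carries a reaction energy of -34.6 kcal/mol between the separate, relaxed molecules of the two sides, in electronic energy at M06-2X/6-31G(d)//B3LYP-D3(BJ)/def2-SVP in the gas phase.

Now we return to the second question and take the levels in the same order. From B3LYP-D3(BJ)/def2-SVP to B3LYP/def2-SVP//B3LYP-D3(BJ)/def2-SVP the barrier, counted from the separated molecules, rises by 10.9 kcal/mol; both barriers are in electronic energy in the gas phase. From B3LYP-D3(BJ)/def2-SVP to M06-2X/6-31G(d)//B3LYP-D3(BJ)/def2-SVP the barrier, counted from the separated molecules, rises by 3.2 kcal/mol; both barriers are in electronic energy in the gas phase.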